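The forecaster could see two drawn molecules, the product and the list of bonds that change; it could see no energy, no optimised geometry and no bond order. The reaction is `C=[CH:1][O:9]C.CC[N:6]=[O:7]>>C=[CH:1][O:7][N:6](CC)[O:9]C`, and partner A is `CC[N:6]=[O:7]`, which bears N6 and O7, and partner B is `C=[CH:1][O:9]C`, which bears C1 and O9. As drawn, N6-O9 forms, O7-C1 forms and C1-O9 breaks, and the reacting atoms C1, O9, N6 and O7 make up a ring of four atoms. C1 is part of the vinyl group, O9 carries a methyl group, and N6 carries an ethyl group.

From these structures the forecaster reasoned that the exchange would run through a four-centre arrangement in which C1 gives up one oxygen and takes up the other on the same side. It argued that the orbitals at C1 could not be lined up with both oxygens at once, and that the ring angles would force bending at every corner. The forecaster judged that substitution at a vinylic carbon by such a path should be harder than at a saturated carbon, which is probably mistaken, as the vinyl π bond tends to ease same-side attack. It expected the two alkyl groups to do little for the cyclic arrangement. The barrier was therefore expected to be very high. The forecaster thought that the two carbon-oxygen bonds, being of the same kind, should be stretched to a like degree at the saddle point, with the breaking one expected to be slightly the shorter. It concluded that the transition state would lie midway between reactants and product.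

The geometry comes before any energy. In the optimised saddle point the new bond from the nitroso oxygen to the vinyl carbon appears as O7-C1 measuring 1.80 Å at the transition state, against O7-C1 measuring 1.37 Å at the product end of the path. The blind forecast of 1.96 Å for O7-C1 at the transition state came out 0.16 Å too long. The bond that C1 gives up starts as C1-O9 measuring 1.35 Å at the reactant end of the path, and the saddle point has C1-O9 measuring 1.71 Å at the transition state. For this length, the forecast of 1.90 Å for C1-O9 came out 0.19 Å too long. The remaining new bond of the ring is found as N6-O9 measuring 1.65 Å.

A convention is needed for how far each bond has come: by bond order is meant the Wiberg bond order in the IAO basis, at B3LYP-D3(BJ)/def2-SVP. In these terms O7-C1 has made 47% of its change in bond order at the transition state, and C1-O9 has made 47% of its change in bond order. For the bond to nitrogen, N6-O9 has made 67% of its change in bond order. Over the ring as a whole, on average the three forming and breaking bonds stand at 54% of their change in bond order. On the position of the saddle point along the path, the blind forecast that the transition state would be central holds: the saddle point is central.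

What remains is the height of the saddle point, and here energies are given in electronic energy at ωB97M-V/def2-TZVP//B3LYP-D3(BJ)/def2-SVP in the gas phase, unless something else is named, and a barrier is counted from the separated molecules. The cost of reshaping the two molecules is unevenly spread: the electronic distortion energy of partner B at B3LYP-D3(BJ)/def2-SVP in the gas phase, 44.7 kcal/mol, is larger than that of partner A, 12.3 kcal/mol. At the level of the geometry itself the calculation gives a barrier in electronic energy above the separated molecules at B3LYP-D3(BJ)/def2-SVP in the gas phase that comes to 69.6 kcal/mol. The single-point energy on that geometry yields a barrier in electronic energy above the separated molecules at ωB97M-V/def2-TZVP//B3LYP-D3(BJ)/def2-SVP in the gas phase that comes to 72.1 kcal/mol. The blind forecast of 58.0 kcal/mol for the barrier in electronic energy above the separated molecules at ωB97M-V/def2-TZVP//B3LYP-D3(BJ)/def2-SVP in the gas phase came out 14.1 kcal/mol too low.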